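I start with what is drawn. The reactant is `C=C[C@@H](C)OC(=C)OC`, with labels `CO[C:9]([O:6][C@H:8](C)[CH:5]=[CH2:7])=[CH2:1]`. C9 carries a methoxy group, the oxygen O6 and the terminal methylene C1. O6 is bonded to C8. C8 carries a methyl group and the vinyl unit made of C5 and C7. C7 is a terminal methylene as well.

The product is `C/[CH:8]=[CH:5]/[CH2:7][CH2:1][C:9](=[O:6])OC`. I compare the two drawings bond by bond. C1-C7 forms. O6-C8 breaks. C9-O6 rises to a double bond, the carbonyl of the ester group. C8-C5 rises to a double bond, the new alkene. C1-C9 drops to a single bond. C5-C7 drops to a single bond. The reacting atoms C1, C9, O6, C8, C5 and C7 form a ring of six atoms at the transition state, and its shape on this path is a boat.

What would one expect from that alone? The forecaster reasoned that the methoxy group on C9 should steady positive character growing at C9 as the bond from O6 to C8 loosens. It reasoned that the methyl group on C8 should do the same for C8. The forecaster pictured C1 as a soft end that would reach for C7 only once the cleavage had started. The cleavage was therefore expected to change before the carbon-carbon bond. The forecaster thought that both changes would still belong to a single event with no intermediate. For the barrier, the forecaster argued that the methoxy group should make the shift cheaper than that of a plain allyl vinyl ether, while the boat shape should add cost again. The forecaster judged that the transition state would sit midway between the two ends.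

Now I walk the path. I fix my terms before anything else: by bond order is meant the Wiberg bond order in the IAO basis, by charge the IAO charge. For the energies, what follows is electronic energy at B3LYP-D3(BJ)/def2-SVP in the gas phase wherever nothing else is named, with each barrier counted from the minimum at the reactant end of the path.

I look at the start of the bond changes and ask where C1 and C7 stand there, and what O6 still has of C8. In the calculation, 1% into the stretch of the path in which the bonds change, the electronic energy at B3LYP-D3(BJ)/def2-SVP in the gas phase stands at 9.8 kcal/mol above the minimum at the reactant end of the path; C1-C7 is 2.92 Å long (bond order 0.02), O6-C8 is 1.49 Å long (0.84).

Next question: how high is the top? The path passes over a barrier of 18.9 kcal/mol in electronic energy above the minimum at the reactant end of the path at B3LYP-D3(BJ)/def2-SVP in the gas phase. On the same geometry, the second method gives a barrier of 24.6 kcal/mol in electronic energy above the minimum at the reactant end of the path at ωB97M-V/def2-TZVP//B3LYP-D3(BJ)/def2-SVP in the gas phase. The blind forecast of 28.0 kcal/mol for the barrier in electronic energy above the minimum at the reactant end of the path at B3LYP-D3(BJ)/def2-SVP in the gas phase came out 9.1 kcal/mol too high.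

Where on the path does that top lie? The transition state comes at 35% of the stretch of the path in which the bonds change. On the position, the blind forecast that the transition state would be central does not hold: judged by how far the bond changes have come, the transition state is early.

Now I go past the top and check the same two bonds again. There, 73% into the stretch of the path in which the bonds change, the electronic energy at B3LYP-D3(BJ)/def2-SVP in the gas phase stands at 2.8 kcal/mol above the minimum at the reactant end of the path; C1-C7 is 2.09 Å long (bond order 0.70), O6-C8 is 2.27 Å long (0.08).

That leaves the sequence and the shape of the path. For the two bonds, the blind forecast that O6-C8 would change before C1-C7 along the path holds: along the path O6-C8 changes before C1-C7. The forecast that the path would run in one stage holds: the path runs in one stage.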